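What does it take to tie the two ends of this open cation into a ring?

The step as drawn is `CO[C+]([CH:9]=[CH2:2])/[CH:8]=[CH:7]/F>>COC1=[CH:8][C@H:7](F)[CH2:2][CH+:9]1`.

As drawn, from left to right, this step is a 4 pi electrocyclic ring closure of a pentadienyl cation.

Which bonds change? The carbon in the middle of the chain carries the methoxy group and the formal positive charge, and it is joined to C9 and C8. C9 is double-bonded to C2, a methylene end. C8 is double-bonded to C7, which bears the fluorine. One bond forms, C2-C7, and it closes the ring. C2-C9 drops to a single bond, and C8-C7 drops to a single bond. In the product C8 is double-bonded to the methoxy-bearing carbon, and the formal positive charge stands on C9. The product holds a five-membered ring.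

The two ends of the new bond are unlike: one carries two hydrogens, the other a hydrogen and a fluorine. Do they differ in charge as well, and does that change on the way to the saddle point? The charges are IAO charges and the bond orders are of Wiberg's kind, in the IAO basis, at B3LYP-D3(BJ)/def2-SVP. The calculation finds C2 with a charge of -0.17 e at the reactant end of the path and C7 with a charge of 0.29 e. Next along the path comes C2 with a charge of -0.22 e at the transition state, beside C7 with a charge of 0.25 e.

How close do the two ends come at the top of the path, and how far has the new bond grown there? The optimised structure has a C2-C7 distance of 2.00 Å and a bond order of 0.47 for C2-C7. C2-C7 stands at 49% of its change in bond order. The closed ring then has a C2-C7 distance of 1.55 Å at the product end of the path.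

What has become of the two drawn double bonds at that point? The same structure shows a bond order of 1.44 for C2-C9 at the transition state and a bond order of 1.28 for C8-C7.

Where does this place the saddle point on the path? This is a central transition state. The path runs in one stage.

Now the height. Energies are given in electronic energy at ωB97M-V/def2-TZVP//B3LYP-D3(BJ)/def2-SVP in the gas phase, unless something else is named, and a barrier is counted from the minimum at the reactant end of the path. The climb from the open cation comes out as a 19.9 kcal/mol barrier in electronic energy above the minimum at the reactant end of the path at ωB97M-V/def2-TZVP//B3LYP-D3(BJ)/def2-SVP in the gas phase.

What does a surrounding continuum do to that climb? Going from the gas phase to the SMD (solvation model based on density) continuum model of acetonitrile at B3LYP-D3(BJ)/def2-SVP, in electronic energy, lowers the barrier, counted from the reactant at its lowest located minimum, by 4.4 kcal/mol. Going from the gas phase to the SMD (solvation model based on density) continuum model of toluene at B3LYP-D3(BJ)/def2-SVP, in electronic energy, lowers the barrier, counted from the reactant at its lowest located minimum, by 2.7 kcal/mol.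

Where does the step end? The path closes with a reaction energy of 7.5 kcal/mol in electronic energy between the minima at the two ends of the path at ωB97M-V/def2-TZVP//B3LYP-D3(BJ)/def2-SVP in the gas phase.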